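What sits at the reacting atoms of `CO[B:5](OC)[C@H:6]1[CH:2]=[CH:1][CH:7]=[C:9]1C(F)F>>CO[B:5](OC)[C@@:9]1(C(F)F)[CH:6]=[CH:2][CH:1]=[CH:7]1`? C6 is the one saturated carbon of the ring and bears one hydrogen and the boron atom B5, which carries two methoxy groups. C9, the ring neighbour of C6, bears the difluoromethyl group and no hydrogen. The ring of the reactant has five carbon atoms, and its two double bonds are C9-C7 and C1-C2.

The step drawn here, read from left to right, is a [1,5]-sigmatropic shift of a boryl group around a cyclopentadiene ring.

Which bonds change? B5-C6 breaks and B5-C9 forms. C9-C7 drops to a single bond, and C1-C2 drops to a single bond. C6-C2 rises to a double bond, and C7-C1 rises to a double bond.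

What does each reacting atom bear in the product `CO[B:5](OC)[C:9]1(C(F)F)[CH:6]=[CH:2][CH:1]=[CH:7]1`? C9 is now the saturated ring carbon, with B5 and the difluoromethyl group on it. C6 now bears one hydrogen as its sole group.

Geometries from B3LYP-D3(BJ)/def2-SVP; on them electronic energies in the gas phase, barriers from the reactant at its lowest located minimum.

Between B3LYP-D3(BJ)/def2-SVP and ωB97M-V/def2-TZVP this step's barrier moves by +0.1 kcal/mol: from 20.5 kcal/mol to 20.6 kcal/mol.

Of its class 61 steps are computed alike: for them that move has a median of -1.1 kcal/mol, and eight of ten lie between -2.2 kcal/mol and -0.4 kcal/mol: this step lies over the upper end of that span.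

What carries over to a next step computed alike is the barrier at B3LYP-D3(BJ)/def2-SVP plus the class's median, with an allowance of 1.1 kcal/mol, as an estimate of the barrier at ωB97M-V/def2-TZVP: eight of ten or more of the counted steps lay inside.

This step's own barriers, 20.5 kcal/mol at B3LYP-D3(BJ)/def2-SVP and 20.6 kcal/mol at ωB97M-V/def2-TZVP, differ by 0.1 kcal/mol; the class's median added gives a sum of 19.4 kcal/mol, 1.2 kcal/mol away: outside the allowance; on this step the median added makes the miss larger, not smaller.

The 61 steps counted do not include this step.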